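Which bonds have to be made and broken on the way through `COc1cccc(/[N:4]=[CH:6]/[N-:5][N+:1]#[C:9]C)c1>>COc1cccc(-[n:4]2[c:9](C)[n:1][n:5][cH:6]2)c1`? Reading the two sides atom by atom, C9-N4 forms, and no bond is drawn as broken. That new bond joins the carbon bearing the methyl group to the nitrogen bearing the aryl ring with its methoxy group, and N4, C6, N5, N1 and C9 then make up a five-membered ring. The drawing asks for more than that one new bond. C6-N4 drops to a single bond, and N5-C6 rises to a double bond. C9-N1, drawn triple on the left, ends as a bond of the ring. The formal charges on N1 and N5 are absent from the product as drawn.

As drawn, from left to right, this step is a ring closure of an N-imidoyl nitrile imine to a 4H-1,2,4-triazole.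

What is a barrier worth if its level goes unnamed? The first thing to know is where the structures came from. The saddle point and the minima on both sides were optimised at B3LYP-D3(BJ)/def2-SVP, and each remaining level is a single point on those structures. Two questions stay open. How far does the barrier shift when those same structures are taken to M06-2X/6-311+G(d,p)? And how far when they are taken to PBE0-D3(BJ)/def2-SVP?

Before any energy, the convention has to be fixed. Here the level is B3LYP-D3(BJ)/def2-SVP in the gas phase, energies are told in electronic energy and a barrier is measured from the reactant at its lowest located minimum, save where something else is named.

The first single point comes up for inspection now. Set against B3LYP-D3(BJ)/def2-SVP, M06-2X/6-311+G(d,p)//B3LYP-D3(BJ)/def2-SVP moves the barrier, counted from the reactant at its lowest located minimum, by 0.2 kcal/mol: the two values count as about the same; both barriers are in electronic energy in the gas phase. What does the second single point do? Set against B3LYP-D3(BJ)/def2-SVP, PBE0-D3(BJ)/def2-SVP//B3LYP-D3(BJ)/def2-SVP moves the barrier, counted from the reactant at its lowest located minimum, by 0.1 kcal/mol: the two values count as about the same; both barriers are in electronic energy in the gas phase.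

A shift alone leaves a further question: how high is the barrier itself? Starting from the level of the geometry, the step has a barrier of 6.0 kcal/mol in electronic energy above the reactant at its lowest located minimum at B3LYP-D3(BJ)/def2-SVP in the gas phase. Next comes a barrier of 6.2 kcal/mol in electronic energy above the reactant at its lowest located minimum at M06-2X/6-311+G(d,p)//B3LYP-D3(BJ)/def2-SVP in the gas phase. Then comes a barrier of 6.1 kcal/mol in electronic energy above the reactant at its lowest located minimum at PBE0-D3(BJ)/def2-SVP//B3LYP-D3(BJ)/def2-SVP in the gas phase.

One quantity remains to be checked, the energy between the two ends of the path. What do the same minima give for it? The step comes out with a -49.8 kcal/mol reaction energy in electronic energy between the reactant and the product, each at its lowest located minimum at B3LYP-D3(BJ)/def2-SVP in the gas phase. Next comes a -54.6 kcal/mol reaction energy in electronic energy between the reactant and the product, each at its lowest located minimum at M06-2X/6-311+G(d,p)//B3LYP-D3(BJ)/def2-SVP in the gas phase. The remaining figure is a -54.9 kcal/mol reaction energy in electronic energy between the reactant and the product, each at its lowest located minimum at PBE0-D3(BJ)/def2-SVP//B3LYP-D3(BJ)/def2-SVP in the gas phase.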